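`C[BH-:6](C)[N+:7](c1cc(F)cc(F)c1)=[CH2:2]>>C[B:6](C)[N:7](c1cc(F)cc(F)c1)[CH3:2]`

`C[BH-:6](C)[N+:7](c1cccc(Cl)c1)=[CH2:2]>>C[B:6](C)[N:7](c1cccc(Cl)c1)[CH3:2]`

The two reactions shown share their class: either one, taken from left to right as drawn, is a hydride shift from boron to carbon in the Lewis adduct of a borane and an imine.

The one change between the two reactions is the group on N7: a 3,5-difluorophenyl group in the 3,5-difluorophenyl member, a 3-chlorophenyl group in the 3-chlorophenyl member. The left-hand side of each reaction is a single molecule. There N7 bears a positive formal charge and a double bond to the methylene carbon C2, while B6 bears a negative formal charge and holds two methyl groups, H6 and N7. The right-hand side is again a single molecule, now with no formal charges: C2 has become a methyl carbon on N7, and B6 has three bonds. In both members, H6-C2 forms, B6-H6 breaks, and C2-N7 drops to a single bond. The changed group sits on N7 on both sides, attached through a ring carbon. N7 is an atom whose bond to C2 changes, and the group stands directly on it, next to C2 and B6. The halogen atoms lie further off: each sits on a ring carbon separated by one ring atom from the carbon bonded to N7.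

Which member has the lower, that is the more negative, reaction energy is said only for differences above 1.0 kcal/mol; structures are not part of the comparison: reactants and products are those optimised at B3LYP-D3(BJ)/def2-SVP for both levels; for both members the reaction energy is taken between the reactant and the product, each at its lowest located minimum, right-hand side less left-hand side; what is compared throughout is the electronic reaction energy in the gas phase.

The reaction energies at M06-2X/def2-TZVP are -39.6 kcal/mol (the 3,5-difluorophenyl member) and -38.5 kcal/mol (the 3-chlorophenyl member): the 3,5-difluorophenyl member is lower in reaction energy by 1.1 kcal/mol.

At ωB97M-V/def2-TZVP the 3,5-difluorophenyl member shows a reaction energy of -39.2 kcal/mol, the 3-chlorophenyl member one of -38.5 kcal/mol, 0.7 kcal/mol from each other: no lower member is named.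

Subtracting the 3,5-difluorophenyl member's reaction energy from the 3-chlorophenyl member's gives the energy of a formal exchange: the 3-chlorophenyl member's reaction forwards, the 3,5-difluorophenyl member's backwards.

As the level changes, the 3,5-difluorophenyl member's reaction energy shifts by +0.4 kcal/mol, the 3-chlorophenyl member's by 0.0 kcal/mol; the difference reads +1.1 kcal/mol at M06-2X/def2-TZVP and +0.7 kcal/mol at ωB97M-V/def2-TZVP and so changes by 0.4 kcal/mol.

From 80 reactions of this class 115 pairs were formed and counted: signs aside, the median is 0.6 kcal/mol for a reaction energy's shift and 0.2 kcal/mol for a difference's change, and 0.4 kcal/mol bounds the change in eight pairs out of ten; a lower member is named at M06-2X/def2-TZVP in 82 pairs; at ωB97M-V/def2-TZVP that member stays lower in 78, gives way in none, and the call is too close in 4; this pair is part of that count.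

For a pair of the class that was not counted, estimate the difference at ωB97M-V/def2-TZVP by the one at M06-2X/def2-TZVP; eight times out of ten the two lie within 0.4 kcal/mol; the lower member stays the lower in 78 of 82 pairs that can be ranked; for a single reaction energy the median shift is 0.6 kcal/mol, two times the difference's 0.2 kcal/mol or more; whether either level is right in itself, these counts do not say.

For this pair the rule is off by 0.4 kcal/mol, a miss within the 0.4 kcal/mol that covers eight pairs in ten; and a ranking is possible at M06-2X/def2-TZVP (the 3,5-difluorophenyl member lower) but not at ωB97M-V/def2-TZVP.

How often such an estimate holds was counted on some computed cases of the class; for further cases it may hold less often.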